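`C[Si](C)(C)C[C@@:1]1(C)[CH2:4][CH:8]=[N:9]1>>C[Si](C)(C)C/[C:1](C)=[N:9]/[CH:8]=[CH2:4]`

`CC(=O)O[C@:1]1(C)[CH2:4][CH:8]=[N:9]1>>CC(=O)O/[C:1](C)=[N:9]/[CH:8]=[CH2:4]`

The two reactions drawn here belong to one class: read from left to right, each is a four-electron ring opening of a 1-azetine.

Both the (trimethylsilyl)methyl member and the acetoxy member begin as a four-membered ring of three carbon atoms and one nitrogen atom, with a carbon-nitrogen double bond inside the ring. C1 is the saturated ring carbon bonded to N9 and to C4, and it carries a methyl group in both reactants. C4 is a methylene carbon, and C8 carries one hydrogen and is double-bonded to N9. In both reactions C4-C1 breaks and the ring opens to a chain. C4-C8 rises to a double bond, N9-C1 rises to a double bond, and C8-N9 drops to a single bond. The one group that differs stands on C1, one end of the bond that breaks. In the (trimethylsilyl)methyl member, C1 bears a methylene carbon attached to a silicon atom with three methyl groups. In the acetoxy member, C1 bears an oxygen atom attached to the carbonyl carbon of an acetyl group. Both products are open chains: a vinyl group made up of C8 and C4 is bonded to N9, and N9 is double-bonded to C1, which bears the methyl group and the group that differs.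

Which barrier is the lower is said only for gaps over 1.0 kcal/mol; the zero of both barriers is the reactant at its lowest located minimum; the kind of energy and the level stay the same throughout: electronic energy, at B3LYP-D3(BJ)/def2-SVP; both media are asked on one set of geometries, optimised in the gas phase. For the (trimethylsilyl)methyl member the barrier in the gas phase is 30.1 kcal/mol, for the acetoxy member it is 28.8 kcal/mol; the gap is 1.3 kcal/mol, and the lower barrier is the acetoxy member's. The (trimethylsilyl)methyl member comes to a barrier of 30.2 kcal/mol in a conductor-like polarizable continuum model of toluene, the acetoxy member to one of 29.5 kcal/mol, a gap of 0.7 kcal/mol: too close to call. With the change of medium the (trimethylsilyl)methyl member's barrier moves by +0.1 kcal/mol and the acetoxy member's by +0.7 kcal/mol; taken as the acetoxy member's barrier less the (trimethylsilyl)methyl member's, the gap is -1.3 kcal/mol in the gas phase and -0.7 kcal/mol in the conductor-like model of toluene, a move of 0.6 kcal/mol. For the 399 pairs counted in this class, which 336 reactions make up, the sizes of the moves have these medians: 0.2 kcal/mol for a barrier, 0.2 kcal/mol for a gap; for eight of ten gaps the move is 0.5 kcal/mol or less; 266 of the pairs have a gap that is called in the gas phase: in the conductor-like model of toluene the order is kept in 256 of these, turned round in none and too close to call in 10; this pair is one of those counted. Turning to a further pair of the class, the gap in the conductor-like model of toluene is usually found within 0.5 kcal/mol of the gap in the gas phase; the barriers themselves move no further in this class: 0.2 kcal/mol in the median against 0.2 kcal/mol; these numbers are on the change of medium alone, not on how true the continuum model is. Worked on this pair: a move of 0.6 kcal/mol, beyond the 0.5 kcal/mol that eight of ten keep; the pair's order, called in the gas phase, comes too close to call in the conductor-like model of toluene.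

How often such an estimate holds was counted on some computed cases of the class; for further cases it may hold less often.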